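Let us put the step on the board: `CO[C:6]([CH:3]=[CH2:9])=[CH2:5].COC(=O)[C:7](F)=[CH2:1]>>COC(=O)[C@:7]1(F)[CH2:5][C:6](OC)=[CH:3][CH2:9][CH2:1]1`. Seeing these structures, the forecaster thought that the methoxy group on C6 should raise the electron density of its molecule and that the ester group and the fluorine on C7 should lower the electron density of the other. The step drawn here, read from left to right, is a Diels-Alder reaction. Partner A is `[CH2:9]=[CH:3][C:6](=[CH2:5])OC`, which bears C3, C5, C6 and C9, and partner B is `[CH2:1]=[C:7](F)C(=O)OC`, which bears C1 and C7.

We read off the drawing what has to happen. Two bonds form, C9-C1 and C5-C7, and a six-membered ring closes, the ring of `COC(=O)[C@@:7]1(F)[CH2:1][CH2:9][CH:3]=[C:6](OC)[CH2:5]1`. We go round it from C5: C5 to C6, C6 to C3, C3 to C9, C9 to C1, C1 to C7, and C7 back to C5. In that ring C3-C6 rises to a double bond, while C9-C3, C6-C5 and C1-C7 each drop to a single bond. The fluorine and the ester group stay on C7 and the methoxy group stays on C6, with C5 between those two carbons in the ring.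

Now we follow the forecaster toward a barrier. The forecaster reasoned that the two partners were matched as donor and acceptor, and it concluded that this match should ease the climb. The forecaster judged the orientation drawn to be a weaker match. It reasoned that the most nucleophilic terminus of the diene would miss the most electrophilic carbon of the dienophile, so the barrier should stand above that of the other orientation. The forecaster concluded with a single figure for the barrier.

The forecaster assumed that the two forming bonds would be unequal at the transition state. It reasoned that C7 would become a quaternary centre bearing the fluorine and the ester group, so the approach of C5 should be harder. It argued that C1 would offer an unsubstituted methylene end, so C9-C1 should be the shorter bond at the transition state, and C5-C7 should be the longer one. It thought the weaker electronic match should keep the two lengths from drifting apart to an extreme.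

The look of the transition state would come from the same picture. The forecaster pictured both forming bonds still well beyond their final lengths, and it assumed a strongly exothermic step. The forecaster concluded that the transition state would be early.

Let us turn to the calculation and ask how high the climb is. Unless the sentence names something else, read every energy as enthalpy at ωB97M-V/def2-TZVP on geometries from B3LYP-D3(BJ)/def2-SVP in the gas phase and every barrier as measured from the separated molecules. With the saddle point and the minima on both sides kept as optimised at B3LYP-D3(BJ)/def2-SVP, the barrier in enthalpy above the separated molecules in the gas phase comes to 13.0 kcal/mol at B3LYP-D3(BJ)/def2-SVP, 17.5 kcal/mol at B3LYP-D3(BJ)/def2-TZVP, 11.3 kcal/mol at PBE0-D3(BJ)/def2-SVP, 20.1 kcal/mol at ωB97X-D/6-311+G(d,p) and 21.1 kcal/mol at ωB97M-V/def2-TZVP. The blind forecast of 19.0 kcal/mol for the barrier in enthalpy above the separated molecules at ωB97M-V/def2-TZVP//B3LYP-D3(BJ)/def2-SVP in the gas phase lies 2.1 kcal/mol under the calculated value.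

The saddle point carries a single imaginary frequency of 493i cm-1. Along the path the bonds change in one stage.

Now we look at the two forming bonds in the optimised structure, which has a C9-C1 distance of 2.07 Å at the transition state. The forecast of 2.15 Å for C9-C1 is 0.08 Å longer than the calculated value and counts as a hit. At the other end of the forming ring stands a C5-C7 distance of 2.41 Å. The forecast of 2.35 Å for C5-C7 is 0.06 Å shorter than the calculated value and counts as a hit. For comparison, we write beside them a C9-C1 distance of 1.54 Å at the product end of the path and a C5-C7 distance of 1.55 Å.

How far have the bonds come? By bond order is meant the Wiberg bond order in the IAO basis, by charge the IAO charge, at B3LYP-D3(BJ)/def2-SVP. The saddle point has C9-C1 with a bond order of 0.46 at the transition state and C5-C7 with a bond order of 0.25. Around the ring we find C3-C6 with a bond order of 1.30, C9-C3 with a bond order of 1.46 and C6-C5 with a bond order of 1.47. On partner B stands C1-C7 with a bond order of 1.42. C9-C1 has made 46% of its change in bond order, and C5-C7 has made 26% of its change in bond order. The two forming bonds have made 36% of their change in bond order on average. The blind forecast that the transition state would be early holds: the transition state is early.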